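`Cl[C:1]1=[CH:4][CH2:3][N:5]=[N:9][C@@H:8]1c1ccccc1>>Cl/[C:1]([CH:4]=[CH2:3])=[CH:8]\c1ccccc1.[N:5]#[N:9]`

`N#CC[C:1]1=[CH:4][CH2:3][N:5]=[N:9][C@H:8]1c1ccccc1>>N#CC/[C:1]([CH:4]=[CH2:3])=[CH:8]\c1ccccc1.[N:5]#[N:9]`

The two reactions drawn here belong to one class: read from left to right, each is a retro-Diels-Alder loss of dinitrogen from a 3,6-dihydropyridazine to a diene.

The one change between the two drawings is the group on C1: the chloro member carries a chlorine atom there, and the cyanomethyl member carries a methylene bearing a cyano group. The rest of the skeleton has the same atoms in the same connections.

Each starting material is a six-membered ring of four carbons and two adjacent nitrogens. Going round the ring, C1 is double-bonded to C4, C4 is joined to the methylene carbon C3, and C3 is joined to N5. N5 is double-bonded to N9, N9 is joined to C8, and C8, which holds a phenyl group and one hydrogen, is bonded back to C1.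

In both members, C3-N5 and C8-N9 break, and the two nitrogens leave as dinitrogen, one of the two products. N5-N9 rises to a triple bond. No bond forms between atoms that start apart. Among the carbons, C3-C4 rises to a double bond, C1-C8 rises to a double bond, and C4-C1 drops to a single bond.

The changed group therefore sits on neither breaking bond. Its carbon, C1, keeps all three of its neighbours and is bonded directly to C8, which loses its bond to N9.

The other product is an open-chain diene with a terminal methylene at C3, the phenyl group on C8 and the changed group on C1.

The kind of energy and the medium stay the same throughout: electronic energy, in the gas phase; one set of geometries, from B3LYP-D3(BJ)/def2-SVP, serves both levels; no lower barrier is named where the two lie within 1.0 kcal/mol; the zero of both barriers is the reactant at its lowest located minimum.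

For the chloro member the barrier at B3LYP/def2-SVP is 6.4 kcal/mol, for the cyanomethyl member it is 8.4 kcal/mol: the chloro member has the lower one, by 2.0 kcal/mol.

The chloro member comes to a barrier of 7.5 kcal/mol at B3LYP-D3(BJ)/def2-SVP, the cyanomethyl member to one of 8.5 kcal/mol; at 1.0 kcal/mol apart the two are too close to call.

The chloro member's barrier moves by +1.1 kcal/mol from B3LYP/def2-SVP to B3LYP-D3(BJ)/def2-SVP, the cyanomethyl member's by +0.1 kcal/mol; the cyanomethyl member's barrier less the chloro member's makes a gap of +2.0 kcal/mol before the change and of +1.0 kcal/mol after, a move of 1.0 kcal/mol.

Over 315 counted pairs, made of 253 reactions of this class, 0.4 kcal/mol is the median size of a barrier's move and 0.3 kcal/mol that of a gap's; eight of ten gaps move by 0.8 kcal/mol or less; among the 159 pairs with a called gap at B3LYP/def2-SVP the order is the same at B3LYP-D3(BJ)/def2-SVP for 128, the other way round for 1 and too close to call for 30; this pair is one of those counted.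

Turning to a further pair of the class, the gap at B3LYP/def2-SVP stands for the gap at B3LYP-D3(BJ)/def2-SVP, give or take 0.8 kcal/mol in eight cases of ten; the barriers themselves move somewhat further: 0.4 kcal/mol in the median against 0.3 kcal/mol, less than twice as far; how true either level is lies outside these numbers.

The gap of this pair moves by 1.0 kcal/mol, which lies beyond the 0.8 kcal/mol of eight in ten; the chloro member has the lower barrier at B3LYP/def2-SVP; at B3LYP-D3(BJ)/def2-SVP the two are too close to call.

How often such an estimate holds was counted on some computed cases of the class; for further cases it may hold less often.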